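`C[C@H:5]1[O:2][C:6](=O)[CH2:4][CH:3]=[C:8]1c1ccoc1`

C4-C6 and C5-O2 are the two bonds that break in this step, and no bond forms between atoms that are unbonded in the reactant. Of the bonds that stay, C4-C3 rises to a double bond, C8-C5 rises to a double bond, O2-C6 rises to a double bond, and C3-C8 drops to a single bond. The whole change, as drawn, is `C[C@H:5]1[O:2][C:6](=O)[CH2:4][CH:3]=[C:8]1c1ccoc1>>C/[CH:5]=[C:8](/c1ccoc1)[CH:3]=[CH2:4].O=[C:6]=[O:2]`.

The reactant is a cyclic ester whose lactone ring holds six atoms, five carbons and one oxygen. Its labelled structure is `C[C@H:5]1[O:2][C:6](=O)[CH2:4][CH:3]=[C:8]1c1ccoc1`. Going round the ring, the ring oxygen O2 is bonded to the carbonyl carbon C6 and to C5. C6 also carries the unlabelled carbonyl oxygen and is joined to the methylene carbon C4. C4 is bonded to C3, which bears one hydrogen and is doubly bonded to C8, and C8 is bonded to C5, which completes the ring.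

Two groups sit on neighbouring ring atoms. C5, the stereogenic centre of the reactant, bears a methyl group and a hydrogen. C8 bears a furan ring, attached through a furan carbon that has no bond to the furan oxygen. No bond of the furan ring stands among those that change.

Two molecules result. C6 leaves with O2 and the carbonyl oxygen as carbon dioxide, `O=C=O`. The chain C4, C3, C8, C5 is the diene `[CH2:4]=[CH:3]/[C:8](=[CH:5]\C)c1ccoc1`. C4 is its methylene end, and C3 keeps its hydrogen. The furan ring stays on C8, an inner carbon of the diene. The methyl group and the hydrogen stay on C5, the other end of the diene, which is no longer a stereogenic centre. As drawn, the methyl group and the furan ring stand trans across the double bond between these two carbons.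

53 reactions that we have computed ourselves make up a card of this reaction's class: each, as drawn, a retro-hetero-Diels-Alder loss of carbon dioxide from a 3,6-dihydro-2-pyranone to a diene, each with a path that joins its two ends; all of them are computed here along the path that forms the new stereogenic double bond in the (E) form, and start from a 3,6-dihydro-2-pyranone with groups at position 6 and on the double bond. The level is ωB97M-V/def2-TZVP//B3LYP-D3(BJ)/def2-SVP in the gas phase, the energies are electronic, and a barrier counts from the minimum at the reactant end of the path. From 36.3 kcal/mol to 50.2 kcal/mol run the middle eight tenths of the card's barriers; the median of all is 40.6 kcal/mol. Tried on its own members, each left out in turn, the median of the others misses the calculated barrier by 4.9 kcal/mol on the mean; 21% of these estimates lie within two kcal/mol. Left out in its turn, this reaction is given 40.5 kcal/mol. Its calculated barrier is 50.9 kcal/mol. That lies over the upper end of the span of the card's middle eight tenths. At 10.4 kcal/mol too low, the estimate's miss is larger than the card's mean error of 4.9 kcal/mol. At the saddle point, C4-C6: between 1.69 Å and 1.81 Å in eight of ten of the card's reactions, 1.74 Å by the card's estimate, 1.80 Å in the calculation; C5-O2: between 2.20 Å and 2.26 Å in eight of ten of the card's reactions, 2.24 Å by the card's estimate, 2.23 Å in the calculation. Judged by how far the bond changes have come, the transition state is central.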